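`C[Si](C)(C)C[C-:1]([N+:6]#[C:9]C)[C:2](C)=[O:3]>>C[Si](C)(C)C[c:1]1[n:6][c:9](C)[o:3][c:2]1C`

`C[C:9]#[N+:6][C-:1](C)[C:2](C)=[O:3]>>C[c:9]1[n:6][c:1](C)[c:2](C)[o:3]1`

The two reactions shown share their class: either one, taken from left to right as drawn, is a ring closure of a C-acyl nitrile ylide to an oxazole.

The (trimethylsilyl)methyl member and the methyl member share one open chain of five atoms, O3, C2, C1, N6, C9, with a methyl group on C2 and a methyl group on C9. On the left-hand side of each, that chain is a nitrile ylide: C2 is a ketone carbon, double-bonded to O3 and joined to C1; C1 carries the formal negative charge, N6 carries the formal positive charge, and N6 is triple-bonded to C9. On the right-hand side of each stands an oxazole, a five-membered ring of C1, N6, C9, O3 and C2 with no formal charges. The new bond is C9-O3, and it closes the ring. None of the links drawn on the left is gone. In the ring as drawn, C2-O3 drops to a single bond, C9-N6 drops to a double bond, and C1-C2 rises to a double bond. The one group that is changed stands on C1 on both sides: a plain methyl group in the methyl member, and in the (trimethylsilyl)methyl member a (trimethylsilyl)methyl group, joined through its methylene end, which puts the silicon atom two bonds from C1. C1 is an end of C1-C2. The new bond C9-O3 lies further off, with N6 between C1 and C9, and C2 between C1 and O3.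

The level B3LYP-D3(BJ)/def2-SVP and electronic energy are common to the four reaction energies; lower means more negative or less positive, and a lower member is named only where the two differ by more than 1.0 kcal/mol; in the solvent model no structure is relaxed again: reactants and products stand as optimised in the gas phase; both reaction energies are defined alike: the difference between the reactant and the product, each at its lowest located minimum, with the left-hand side subtracted. The (trimethylsilyl)methyl member's reaction energy in the gas phase amounts to -41.6 kcal/mol, the methyl member's to -44.0 kcal/mol; the two differ by 2.4 kcal/mol, with the methyl member the lower. In a conductor-like polarizable continuum model of acetonitrile, -39.8 kcal/mol is computed as the reaction energy of the (trimethylsilyl)methyl member, -41.6 kcal/mol as that of the methyl member; the methyl member's reaction energy is the lower of the two, by 1.8 kcal/mol. Subtracting the (trimethylsilyl)methyl member's reaction energy from the methyl member's gives the energy of a formal exchange: the methyl member's reaction forwards, the (trimethylsilyl)methyl member's backwards. The step from the gas phase to the conductor-like model of acetonitrile changes the reaction energy of the (trimethylsilyl)methyl member by +1.8 kcal/mol and that of the methyl member by +2.4 kcal/mol; that takes the difference from -2.4 kcal/mol to -1.8 kcal/mol: a change of 0.6 kcal/mol. From 41 reactions of this class 40 pairs were formed and counted: a reaction energy shifts by 1.2 kcal/mol in the median, a difference by 0.6 kcal/mol (sizes only); eight in ten differences change by 0.8 kcal/mol at most; a lower member is named in the gas phase in 29 pairs; in the conductor-like model of acetonitrile that member stays lower in 26, gives way in none, and the call is too close in 3; this pair was itself counted for the class. Looking ahead to the next pair of this class, take the difference as it stands in the gas phase and use that value in the conductor-like model of acetonitrile: eight pairs out of ten stay within 0.8 kcal/mol; the lower member stays the lower in 26 of 29 pairs that can be ranked; single reaction energies are shifted at least twice as much, 1.2 kcal/mol against 0.6 kcal/mol in the median; the accuracy of the continuum model is not what these counts test. Carried over unchanged, this pair's difference would be off by 0.6 kcal/mol, within the 0.8 kcal/mol allowed; in the gas phase as in the conductor-like model of acetonitrile, the lower reaction energy belongs to the methyl member.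

How often such an estimate holds was counted on some computed cases of the class; for further cases it may hold less often.

B3LYP-D3(BJ)/def2-SVP puts the gas-phase reaction energies too high: on the same geometries ωB97M-V/def2-TZVP gives -50.4 kcal/mol for the (trimethylsilyl)methyl member and -52.3 kcal/mol for the methyl member.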